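`C[C:3](C)([S@+:1]([CH2-:4])[c:2]1ccc([N+](=O)[O-])cc1)[CH3:6]>>O=[N+]([O-])c1cc[c:2]([S:1][CH3:4])cc1.C[C:3](C)=[CH2:6]`

`C[C:3](C)([S@@+:1](c1cc(F)cc(F)c1)[CH2-:4])[CH3:6]>>Fc1cc(F)cc([S:1][CH3:4])c1.C[C:3](C)=[CH2:6]`

Taken from left to right as drawn, each of the two reactions is an alpha',beta elimination of a free sulfonium ylide over five centres, the ylide carbon taking the beta hydrogen, giving an alkene and a sulfide.

The single change between the two structures is what the aryl ring on sulfur carries: the 4-nitrophenyl member has one nitro group on that ring, the 3,5-difluorophenyl member has two fluorine atoms. On the left-hand side of each reaction stands one molecule, a sulfonium ylide. S1 carries a positive charge and holds three carbons: the ring through C2, the tert-butyl group through C3, and the methylene C4, which carries the negative charge. C6 is one of the three methyl carbons of that tert-butyl group, and H6 is one of its hydrogens. On the right-hand side stand two molecules: a sulfide, in which S1 holds C2 and C4, and an alkene, in which C3 carries two methyl groups and the methylene C6. The right-hand side has a new bond, H6-C4, which makes C4 a methyl group. The H6-C6 bond is gone, and so is C3-S1. C6-C3 rises to a double bond. The formal charges on S1 and C4 are gone as well. The changed ring stands in the sulfide on the right-hand side. In the 4-nitrophenyl member the nitro group sits on the ring carbon para to C2; in the 3,5-difluorophenyl member the fluorine atoms sit on the two ring carbons meta to C2. C2 is bonded to S1, so neither group stands on an atom whose bonds change, or next to one: both are further off, on each side of the reaction.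

Structures are not part of the comparison: reactants and products are those optimised at B3LYP-D3(BJ)/def2-SVP for both levels; neither the kind of energy nor the medium changes: each number is an electronic reaction energy in the gas phase; lower means further towards the negative; at 1.0 kcal/mol or less apart, two reaction energies are too close to call; both reaction energies are defined alike: the difference between the separate, relaxed molecules of the two sides, with the left-hand side subtracted.

At B3LYP-D3(BJ)/def2-SVP the 4-nitrophenyl member shows a reaction energy of -34.7 kcal/mol, the 3,5-difluorophenyl member one of -33.6 kcal/mol: the 4-nitrophenyl member is lower in reaction energy by 1.1 kcal/mol.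

The 4-nitrophenyl member has a reaction energy of -33.4 kcal/mol at B3LYP-D3(BJ)/def2-TZVP, the 3,5-difluorophenyl member one of -32.2 kcal/mol, so that the 4-nitrophenyl member lies 1.2 kcal/mol lower.

The 3,5-difluorophenyl member's reaction energy less the 4-nitrophenyl member's equals the energy of an exchange on paper, in which the 3,5-difluorophenyl member's reaction runs forwards and the 4-nitrophenyl member's backwards.

The 4-nitrophenyl member's reaction energy shifts by +1.3 kcal/mol between B3LYP-D3(BJ)/def2-SVP and B3LYP-D3(BJ)/def2-TZVP; the 3,5-difluorophenyl member's shifts by +1.4 kcal/mol; with its sign, the difference is +1.1 kcal/mol before and +1.2 kcal/mol after the change, 0.1 kcal/mol apart.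

The count for this class covers 45 pairs built from 38 reactions: a reaction energy shifts by 1.4 kcal/mol in the median, a difference by 0.4 kcal/mol (sizes only); eight in ten differences change by 0.8 kcal/mol at most; 33 pairs can be ranked at B3LYP-D3(BJ)/def2-SVP, and at B3LYP-D3(BJ)/def2-TZVP the ranking is unchanged in 28, reversed in none and lost, as too close, in 5; this pair was itself counted for the class.

In the case of one more pair from this class, carry the difference at B3LYP-D3(BJ)/def2-SVP over unchanged; eight times out of ten the difference at B3LYP-D3(BJ)/def2-TZVP lies within 0.8 kcal/mol of that; of the 33 ranked pairs the ranking survives in 28; single reaction energies are shifted at least twice as much, 1.4 kcal/mol against 0.4 kcal/mol in the median; whether either level is right in itself, these counts do not say.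

Carried over unchanged, this pair's difference would be off by 0.1 kcal/mol, within the 0.8 kcal/mol allowed; and the 4-nitrophenyl member keeps the lower reaction energy from B3LYP-D3(BJ)/def2-SVP to B3LYP-D3(BJ)/def2-TZVP.

How often such an estimate holds was counted on some computed cases of the class; for further cases it may hold less often.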